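Exam question: follow the step `[CH:2]#[N+:6][S-:4].c1ccc([C:9]2=[CH:7]CCC2)nc1>>c1ccc([C@@:9]23CCC[C@@H:7]2[CH:2]=[N:6][S:4]3)nc1` from the two partners to the ring product, and state where its transition state lies, how high the climb is, and in what sequence the new bonds change.

Answer: two bonds have to be made, C2-C7 and S4-C9. The drawing shows no bond breaking outright; what changes are two multiple bonds: C7-C9 drops to a single bond, and C2-N6 goes from the triple bond on the left side to the double bond on the right side. One partner, `[CH:2]#[N+:6][S-:4]`, is a chain of three heavy atoms: C2 carries one hydrogen and a triple bond to N6, and N6 carries S4, with a formal positive charge on N6 and a formal negative charge on S4. The other partner, `c1ccc([C:9]2=[CH:7]CCC2)nc1`, is an alkene: C7 carries a hydrogen, C9 carries the pyridine ring through the ring carbon next to the ring nitrogen, and the double bond C7-C9 lies in a ring. Its carbon ring has five members. Joining C2 to C7 and S4 to C9 links the two ends of the chain across the double bond, so a new ring closes, made of C2, N6, S4, C9 and C7. The product `c1ccc([C@@:9]23CCC[C@@H:7]2[CH:2]=[N:6][S:4]3)nc1` has two five-membered rings sharing one bond, next to the pyridine ring. C9 ends up carrying S4 and the pyridine ring, and C2 keeps its hydrogen and has a double bond to N6. As drawn, from left to right, this step is a 1,3-dipolar cycloaddition of a nitrile sulfide to an alkene.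

The level is B3LYP-D3(BJ)/def2-SVP in the gas phase and the energies are given in electronic energy, unless something else is named; a barrier is counted from the complex of the two partners. Charges are IAO charges and bond orders are Wiberg bond orders in the IAO basis. Three things are open: the place of the transition state, the height of the climb and the sequence of the two new bonds.

Where along the path does the transition state lie? The transition state lies at 20% of the stretch of the path in which the bonds change. Judged by how far the bond changes have come, the transition state is early. The atoms to look at there are C2 and C7, then S4 and C9. 20% into the stretch of the path in which the bonds change, the electronic energy at B3LYP-D3(BJ)/def2-SVP in the gas phase stands at 13.5 kcal/mol above the complex of the two partners; C2-C7 is 2.17 Å long (bond order 0.30), S4-C9 is 3.05 Å long (0.16).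

How high is the climb? In the calculation it is a barrier of 13.5 kcal/mol in electronic energy above the complex of the two partners at B3LYP-D3(BJ)/def2-SVP in the gas phase. Beside it stands a barrier of 16.4 kcal/mol in electronic energy above the complex of the two partners at ωB97M-V/def2-TZVP//B3LYP-D3(BJ)/def2-SVP in the gas phase.

Now the two new bonds, C2-C7 and S4-C9: do they change together or one after the other? Along the path C2-C7 changes before S4-C9. C2-C7 is half changed at 30% of the stretch of the path in which the bonds change, and S4-C9 is half changed at 51% of that stretch. Along the path the bonds change in one stage.

Look once more at C2 with C7 and at S4 with C9. 100% into the stretch of the path in which the bonds change, the electronic energy at B3LYP-D3(BJ)/def2-SVP in the gas phase stands at 27.4 kcal/mol below the complex of the two partners; C2-C7 is 1.51 Å long (bond order 0.99), S4-C9 is 2.09 Å long (0.82). At 100% of that stretch the path is not yet at its end: the energy there lies 5.5 kcal/mol above the minimum at the product end of the path. The calculation gives a reaction energy of -32.9 kcal/mol in electronic energy between the minima at the two ends of the path at B3LYP-D3(BJ)/def2-SVP in the gas phase. For steps of this kind the more reliable ωB97M-V/def2-TZVP puts the reaction energy about 10 kcal/mol lower than B3LYP-D3(BJ)/def2-SVP does, which would make it about -43 kcal/mol for this step.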